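`[CH:2]#[N+:3][S-:9].COC(=O)[CH:4]=[CH2:7]>>COC(=O)[C@H:4]1[CH:2]=[N:3][S:9][CH2:7]1`

`[CH:2]#[N+:3][S-:9].CO[CH:4]=[CH2:7]>>CO[C@@H:4]1[CH:2]=[N:3][S:9][CH2:7]1`

The two reactions drawn here belong to one class: read from left to right, each is a 1,3-dipolar cycloaddition of a nitrile sulfide to an alkene.

One group is all that differs: on C4 the methoxycarbonyl member carries an ester group, joined through its carbonyl carbon, and the methoxy member carries a methoxy group, joined through its oxygen. The nitrile sulfide is the same molecule in both: C2 bears one hydrogen and a triple bond to N3, which carries a positive formal charge, and S9, bound to N3, carries a negative one. Each alkene has its double bond between C4 and C7, with C7 a bare methylene end. Two bonds form: C2-C4 and S9-C7. C4-C7 drops to a single bond, and C2-N3 drops to a double bond. No two joined atoms come apart. C4, the atom with the changed group, is itself one of the atoms taking a new bond. Each product is a five-membered ring of C2, N3, S9, C7 and C4, with a double bond between C2 and N3 and the group still on C4.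

No lower barrier is named where the two lie within 1.0 kcal/mol; both levels are asked on one set of geometries, optimised at B3LYP-D3(BJ)/def2-SVP; every barrier below is an electronic energy in the gas phase; both members' barriers are counted from the separated molecules. At M06-2X/def2-TZVP one finds a barrier of 6.1 kcal/mol for the methoxycarbonyl member and of 14.1 kcal/mol for the methoxy member; the gap is 8.0 kcal/mol, and the lower barrier is the methoxycarbonyl member's. At ωB97M-V/def2-TZVP the calculation gives 5.2 kcal/mol for the methoxycarbonyl member and 13.3 kcal/mol for the methoxy member: the methoxycarbonyl member has the lower one, by 8.1 kcal/mol. From M06-2X/def2-TZVP to ωB97M-V/def2-TZVP the methoxycarbonyl member's barrier moves by -0.9 kcal/mol and the methoxy member's by -0.8 kcal/mol; taken as the methoxy member's barrier less the methoxycarbonyl member's, the gap is +8.0 kcal/mol at M06-2X/def2-TZVP and +8.1 kcal/mol at ωB97M-V/def2-TZVP, a move of 0.1 kcal/mol. Taking the counted pairs of the class together, 1,039 pairs of 586 reactions, a barrier's move has a median size of 1.3 kcal/mol, a gap's move one of 0.3 kcal/mol, and eight of ten gaps move by no more than 0.5 kcal/mol; 696 of the pairs have a gap that is called at M06-2X/def2-TZVP: at ωB97M-V/def2-TZVP the order is kept in 641 of these, turned round in none and too close to call in 55; the count holds this pair too. As for a further pair of this class, what the gap is at M06-2X/def2-TZVP serves as the estimate at ωB97M-V/def2-TZVP, and 0.5 kcal/mol is what eight of ten keep within; the barriers themselves move at least twice as far: 1.3 kcal/mol in the median against 0.3 kcal/mol; the 0.5 kcal/mol comes from the spread of the gaps' moves and holds nothing of the error of either level. This pair's gap moves by 0.1 kcal/mol, within the 0.5 kcal/mol that eight of ten keep; the pair's order holds: the methoxycarbonyl member has the lower barrier at M06-2X/def2-TZVP and at ωB97M-V/def2-TZVP.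

How often such an estimate holds was counted on some computed cases of the class; for further cases it may hold less often.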